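Student: How do I think through this step, `CC(C)[C:1]#[N+:4][O-:5].COC[C:2]#[N:3]>>COC[c:2]1[o:5][n:4][c:1](C(C)C)[n:3]1`?

Tutor: Start with what the drawing gives you. C1 carries an isopropyl group and is triple-bonded to N4, and N4 carries O5, with a formal plus charge on N4 and a formal minus charge on O5. C2 is the carbon of a cyano group, triple-bonded to N3, and it carries a methylene group that bears a methoxy group. Partner A is `CC(C)[C:1]#[N+:4][O-:5]`, which bears C1, N4 and O5, and partner B is `COC[C:2]#[N:3]`, which bears C2 and N3.

The step drawn here, read from left to right, is a 1,3-dipolar cycloaddition of a nitrile oxide to a cyano group.

Now read the product. It is a ring of five atoms in which O5 is joined to C2 and N4, and N3 is joined to C1 and C2. The isopropyl group stays on C1, and the methoxymethyl group stays on C2. Two bonds form, C1-N3 and O5-C2, and no bond is drawn as breaking. That leaves the open questions. How long are the new bonds at the transition state? How far has each one come? Which partner gives electrons, what does it cost to bend each partner into shape, and how high is the barrier?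

Take the geometry of the saddle point, which has a single imaginary frequency of 415i cm-1. There the reacting atoms form a ring of five atoms, with lengths of 2.05 Å for C1-N3 and 2.17 Å for O5-C2 at the transition state. For comparison, the path ends with C1-N3 at 1.38 Å at the product end of the path and O5-C2 at 1.34 Å.

To follow the bonding, note that bond orders are Wiberg bond orders in the IAO basis and charges are IAO charges, at B3LYP-D3(BJ)/def2-SVP. The two new bonds show a C1-N3 bond order of 0.31 at the transition state and an O5-C2 bond order of 0.24. Within the partners we find an N4-O5 bond order of 1.32, a C1-N4 bond order of 2.14 and an N3-C2 bond order of 2.58. On average the two forming bonds stand at 23% of their change in bond order. So where on the path are we? The transition state is early, and the path runs in one stage.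

Next come the electrons. On partner A, look at a charge of 0.00 e on C1 at the reactant end of the path beside a charge of 0.13 e on C1 at the transition state. On partner B, look at a charge of -0.26 e on N3 at the reactant end of the path beside a charge of -0.28 e on N3 at the transition state.

Now for the energies. Unless something else is named, an energy here is a free energy (low modes after Grimme, 1 M) at ωB97X-D/def2-SVP on geometries from B3LYP-D3(BJ)/def2-SVP in the gas phase and a barrier is counted from the complex of the two partners. The frontier orbitals of the two partners give a further view of the electron flow: the gap from the HOMO of partner B to the LUMO of partner A at B3LYP-D3(BJ)/def2-SVP, 8.6 eV, is larger than the gap from the HOMO of partner A to the LUMO of partner B at B3LYP-D3(BJ)/def2-SVP, 6.8 eV.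

What does the bending cost? In the calculation, the electronic distortion energy of partner A at B3LYP-D3(BJ)/def2-SVP in the gas phase, 23.0 kcal/mol, is larger than that of partner B, 3.0 kcal/mol. Against that cost stands an electronic interaction energy of -19.0 kcal/mol between the two distorted partners at the transition state at B3LYP-D3(BJ)/def2-SVP in the gas phase.

How high is the climb, then? The calculation arrives at a barrier of 20.5 kcal/mol above the complex of the two partners, in free energy (low modes after Grimme, 1 M) at ωB97X-D/def2-SVP//B3LYP-D3(BJ)/def2-SVP in the gas phase.

And where does the step end? It ends with a -48.4 kcal/mol reaction energy between the minima at the two ends of the path, in free energy (low modes after Grimme, 1 M) at ωB97X-D/def2-SVP//B3LYP-D3(BJ)/def2-SVP in the gas phase.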